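The question is which bonds change in this reaction, between which atoms, and what barrier stands in its way. The groups at the reacting atoms can be read from the drawing: `C[C:4](C(F)(F)F)=[CH2:3].FC(F)(F)[C:8](=[O:1])[O:5][OH:7]>>C[C@:4]1(C(F)(F)F)[CH2:3][O:7]1.FC(F)(F)[C:8]([OH:1])=[O:5]`. As drawn, from left to right, this step is an epoxidation of an alkene by a peracid (the Prilezhaev reaction).

The alkene `[CH2:3]=[C:4](C)C(F)(F)F` has its double bond between C3 and C4. C3 is a methylene end with two hydrogens and no other group. C4 carries no hydrogen: it bears a methyl group and a trifluoromethyl group. The peracid `[O:1]=[C:8]([O:5][OH:7])C(F)(F)F` has a chain of atoms running from C8 through O5 and O7 to H7. C8 bears a trifluoromethyl group of its own and is double-bonded to O1. O5 stands between C8 and O7, and the single bond O7-O5 joins the two oxygens of the peroxide unit. O7 carries H7 and has no other neighbour.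

O7 is the oxygen that the alkene receives. The O7-O5 bond breaks, C3-O7 forms and C4-O7 forms, and the C3-C4 double bond drops to a single bond. The O7-H7 bond breaks as well, and H7-O1 forms. At C8, C8-O1 drops to a single bond and O5-C8 rises to a double bond. No bond of the methyl group or of either trifluoromethyl group changes.

New in `C[C@:4]1(C(F)(F)F)[CH2:3][O:7]1` is a three-membered ring of C3, C4 and O7. C4 now bears four different groups, namely methyl, trifluoromethyl, C3 and O7, and the drawing gives it one configuration. The other product is the carboxylic acid `[O:5]=[C:8]([OH:1])C(F)(F)F`, with the former H7 on O1 and with O5 as its carbonyl oxygen.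

B3LYP-D3(BJ)/def2-SVP for energies, geometries and harmonic frequencies alike, ideal gases at 298.15 K and 1 atm each; in this class two molecules meet at the saddle point, and barriers count from the separated molecules. From electronic to Gibbs free energy a barrier adds three changes: zero-point energy, thermal enthalpy, and entropy times minus the temperature. The barrier goes from 10.7 kcal/mol in electronic energy to 21.6 kcal/mol in free energy: by +10.9 kcal/mol. Two molecules become one unit at the saddle point, so free motion turns into vibration: the entropy term alone comes to +11.3 kcal/mol. 177 reactions of the class are counted: their median correction is +10.8 kcal/mol, and four of five run from +10.2 kcal/mol to +11.8 kcal/mol; here it lies inside that range. A margin of 1.0 kcal/mol around the electronic barrier plus 10.8 kcal/mol took in at least four in five of these reactions: keep it for a further reaction. 10.7 kcal/mol plus 10.8 kcal/mol makes 21.5 kcal/mol; computed: 21.6 kcal/mol; the gap, 0.1 kcal/mol, lies inside the margin.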